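The groups around the reacting atoms can be read from the drawn reaction, `Cl[C:2]1=[CH:1]C[CH:5]=[CH:8]1.C1CC([CH:9]=[O:7])C1>>Cl[C:2]1=[CH:8][C@@H:5]2C[C@H:1]1[C@H:9](C1CCC1)[O:7]2`. The left-hand ring has five members and carries a chlorine on C2. C2 is joined to C1 by a double bond and to C8 by a single bond, and C8 is joined to C5 by a double bond. C1 and C5 each bear one hydrogen, and a ring methylene group links them. C1 therefore stands directly beside the chlorine-bearing carbon. The partner is an aldehyde, in which C9 bears one hydrogen and a cyclobutyl group and is joined to O7 by a double bond. In the product, C1-C9 and C5-O7 are new bonds. C9-O7, C1-C2 and C8-C5 each drop to a single bond, and C2-C8 rises to a double bond.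

As drawn, from left to right, this step is a hetero-Diels-Alder reaction of a diene with a heterodienophile.

From these structures one would expect the carbon-oxygen pi bond to be costly to sacrifice. The forecaster reasoned that an unactivated alkyl aldehyde without a catalyst would be a poor partner for a neutral diene. The chlorine on C2 was thought to leave the barrier near that of the parent diene. The forecaster judged that the ring would keep the diene ready to react and would limit the barrier. For the overall change, the forecaster reasoned that two pi bonds would give way to two single bonds in a bicyclic ether. The net change should be downhill, but it should stay short of an all-carbon case.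

For what follows, the level is ωB97M-V/def2-TZVP//B3LYP-D3(BJ)/def2-SVP in the gas phase, the energies are given in electronic energy and a barrier is counted from the separated molecules, unless something else is named. The calculation places the saddle point at a barrier of 18.2 kcal/mol above the separated molecules, in electronic energy at ωB97M-V/def2-TZVP//B3LYP-D3(BJ)/def2-SVP in the gas phase. On this height, the blind forecast of 27.0 kcal/mol for the barrier in electronic energy above the separated molecules at ωB97M-V/def2-TZVP//B3LYP-D3(BJ)/def2-SVP in the gas phase lies 8.8 kcal/mol over the calculated value.

Zero-point energy is the vibrational energy that a molecule keeps even at absolute zero. With this term the saddle point comes to a barrier of 20.4 kcal/mol above the separated molecules, in electronic energy with zero-point energy at ωB97M-V/def2-TZVP//B3LYP-D3(BJ)/def2-SVP in the gas phase. Enthalpy comes next, with a barrier of 19.5 kcal/mol above the separated molecules, in enthalpy at ωB97M-V/def2-TZVP//B3LYP-D3(BJ)/def2-SVP in the gas phase. Free energy brings a barrier of 34.2 kcal/mol above the separated molecules, in free energy (harmonic, 1 atm) at ωB97M-V/def2-TZVP//B3LYP-D3(BJ)/def2-SVP in the gas phase. The low modes after Grimme give a barrier of 34.4 kcal/mol above the separated molecules, in free energy (low modes after Grimme, 1 atm) at ωB97M-V/def2-TZVP//B3LYP-D3(BJ)/def2-SVP in the gas phase. A switch of standard state brings a barrier of 32.4 kcal/mol above the separated molecules, in free energy (harmonic, 1 M) at ωB97M-V/def2-TZVP//B3LYP-D3(BJ)/def2-SVP in the gas phase. With that switch, the low-mode form comes to a barrier of 32.6 kcal/mol above the separated molecules, in free energy (low modes after Grimme, 1 M) at ωB97M-V/def2-TZVP//B3LYP-D3(BJ)/def2-SVP in the gas phase.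

The complex that the two partners form offers a second starting point for the count. This count opens with a barrier of 23.0 kcal/mol above the complex of the two partners, in electronic energy at ωB97M-V/def2-TZVP//B3LYP-D3(BJ)/def2-SVP in the gas phase. The same saddle point then stands at a barrier of 27.6 kcal/mol above the complex of the two partners, in free energy (harmonic, 1 atm) at ωB97M-V/def2-TZVP//B3LYP-D3(BJ)/def2-SVP in the gas phase. The low modes after Grimme give a barrier of 26.4 kcal/mol above the complex of the two partners, in free energy (low modes after Grimme, 1 atm) at ωB97M-V/def2-TZVP//B3LYP-D3(BJ)/def2-SVP in the gas phase.

The path ends with a reaction energy of -8.5 kcal/mol between the minima at the two ends of the path, in electronic energy at ωB97M-V/def2-TZVP//B3LYP-D3(BJ)/def2-SVP in the gas phase. It also shows a reaction energy of -4.4 kcal/mol between the minima at the two ends of the path, in electronic energy at B3LYP-D3(BJ)/def2-SVP in the gas phase. The step has a reaction energy of -13.3 kcal/mol between the separate, relaxed molecules of the two sides, in electronic energy at ωB97M-V/def2-TZVP//B3LYP-D3(BJ)/def2-SVP in the gas phase. The blind forecast of -13.0 kcal/mol for the reaction energy in electronic energy between the separate, relaxed molecules of the two sides at ωB97M-V/def2-TZVP//B3LYP-D3(BJ)/def2-SVP in the gas phase lies 0.3 kcal/mol over the calculated value and counts as a hit.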